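The forecaster could see the structures and the bonds that change. It could see the level and the medium too. It could see no number of the calculation: no energy, no length, no bond order. I start from the same place. The step as drawn is `[H]/N=[C:4](/CC(C)[CH:5]=O)[CH3:9]>>[H]/N=[CH:4]/CC(C)[C:5](=O)[CH3:9]`.

I read it atom by atom. C4 is the imine carbon. It carries the nitrogen, the methyl carbon C9 and the chain. C5 is the aldehyde carbon. It carries the oxygen, the hydrogen H5 and the other end of that chain. Two carbons link C4 and C5, and one of them bears a methyl group of its own. No bond of that link changes. C5-H5 breaks, and so does C9-C4. C4-H5 forms, and so does C9-C5. The hydrogen and the methyl group swap places between the two carbons. On the product side C5 carries the methyl group and the oxygen, and C4 carries the hydrogen and the nitrogen.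

What would a forecaster make of this from structures alone? The forecaster reasoned that both groups must span the gap at once. The forecaster pictured a bridged arrangement with the hydrogen and the methyl carbon both between C4 and C5. It judged that kind of rearrangement intrinsically costly. A methyl group moving across a nonbonded distance would demand a long, weak bond at the transition state. The hydrogen transfer should add further cost. The forecaster thought the nitrogen and the oxygen would offer that geometry little help. It guessed the barrier from that picture. It reasoned that the exchange was nearly symmetric, so the transition state should sit close to the middle. The hydrogen should lie roughly equidistant from C4 and C5. It expected the hydrogen to stay slightly closer to C5 because the forming bond to C4 would lag a bit. It guessed a length for C4-H5 and a length for C5-H5. It concluded that the position would be central.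

Now I turn to the calculation. I fix the convention: unless something else is named, an energy here is an electronic energy at ωB97M-V/def2-TZVP on geometries from B3LYP-D3(BJ)/def2-SVP in the gas phase, and a barrier is counted from the minimum at the reactant end of the path. I take the height next, and I commit to it before the geometry. The barrier in electronic energy above the minimum at the reactant end of the path in the gas phase, always with the saddle point and the minima on both sides as optimised at B3LYP-D3(BJ)/def2-SVP, comes to 89.8 kcal/mol at B3LYP-D3(BJ)/def2-SVP, 95.1 kcal/mol at M06-2X/def2-TZVP and 95.3 kcal/mol at ωB97M-V/def2-TZVP. The blind forecast of 75.0 kcal/mol for the barrier in electronic energy above the minimum at the reactant end of the path at ωB97M-V/def2-TZVP//B3LYP-D3(BJ)/def2-SVP in the gas phase was 20.3 kcal/mol too low. The saddle point behind that height has a single imaginary frequency of 1028i cm-1. The step as a whole comes with a -3.7 kcal/mol reaction energy in electronic energy between the minima at the two ends of the path at ωB97M-V/def2-TZVP//B3LYP-D3(BJ)/def2-SVP in the gas phase.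

Next I follow the hydrogen. The old bond opens the path with a C5-H5 distance of 1.12 Å at the reactant end of the path. At the saddle point I find a C5-H5 distance of 1.25 Å at the transition state. The forecast of 1.35 Å for C5-H5 was 0.10 Å too long, which counts as a hit. Now the bond the hydrogen is heading for. The path ends with a C4-H5 distance of 1.11 Å at the product end of the path. The saddle point shows a C4-H5 distance of 1.52 Å at the transition state. The forecast of 1.40 Å for C4-H5 was 0.12 Å too short.

Then the methyl carbon, with two bonds to watch. The path opens with a C9-C4 distance of 1.51 Å at the reactant end of the path, and the saddle point has a C9-C4 distance of 2.17 Å at the transition state. For its new partner, the saddle point has a C9-C5 distance of 1.99 Å, and the path ends with a C9-C5 distance of 1.51 Å at the product end of the path. At the transition state the reacting atoms form a ring of four atoms.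

Now I want bond orders and charges. Charges are IAO charges and bond orders are Wiberg bond orders in the IAO basis, at B3LYP-D3(BJ)/def2-SVP. I begin with the new bonds: the bond order of C4-H5 at the transition state, 0.28, is smaller than that of C9-C5, 0.47. The old bonds come next: the bond order of C9-C4 at the transition state, 0.30, is smaller than that of C5-H5, 0.58. Now I set each bond against its own full change. C4-H5 stands at 30% of its change in bond order at the transition state, and C9-C5 stands at 47% of its change in bond order. C5-H5 stands at 36% of its change in bond order, and C9-C4 stands at 71% of its change in bond order. For the two bonds at C9, at the transition state, C9-C5 is less advanced than C9-C4.

The charges come as pairs on the same atom. The methyl carbon holds a charge of -0.42 e on C9 at the reactant end of the path and then a charge of -0.54 e on C9 at the transition state. The hydrogen holds a charge of 0.09 e on H5 at the reactant end of the path and then a charge of 0.07 e on H5 at the transition state. The imine carbon holds a charge of 0.19 e on C4 at the reactant end of the path and then a charge of 0.24 e on C4 at the transition state. The aldehyde carbon holds a charge of 0.26 e on C5 at the reactant end of the path and then a charge of 0.28 e on C5 at the transition state.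

What moves in the imaginary mode? C4-H5 makes up 64% of the stretching of the four forming and breaking bonds in the imaginary mode. C5-H5 makes up 26% of the stretching of the four forming and breaking bonds in the imaginary mode. C9-C5 makes up 7% of the stretching of the four forming and breaking bonds in the imaginary mode, and C9-C4 makes up 4% of the stretching of the four forming and breaking bonds in the imaginary mode.

Last comes the look of the whole path. The path has a single stage. The four forming and breaking bonds have made 46% of their change in bond order on average at the transition state. The blind forecast that the transition state would be central holds: the transition state is central.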